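The drawing `N#CC[N:3]=[N+:1]=[N-:5].C[Si](C)(C)CC[C:8]#[CH:9]>>C[Si](C)(C)CC[c:8]1[n:3](CC#N)[n:1][n:5][cH:9]1` demands two new bonds, N3-C8 and N5-C9, and no bond breaks. N3, which carries the cyanomethyl group, and N5 are the two ends of the azide chain, with N1 in the centre. The alkyne carbons C8 and C9 carry the trimethylsilylethyl chain and a hydrogen, respectively. The drawn product holds a five-membered ring of three nitrogen atoms and two carbon atoms. As drawn, from left to right, this step is a 1,3-dipolar cycloaddition of an azide to an alkyne.

How high is the barrier of this step, and what exactly does that figure mean? Which number stands for it when zero-point energy, enthalpy and free energy replace bare electronic energy? What becomes of it when the level of theory or the surrounding continuum changes?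

One convention has to come first: here the level is ωB97M-V/def2-TZVP//B3LYP-D3(BJ)/def2-SVP in the gas phase, energies are told in electronic energy and a barrier is measured from the separated molecules, save where something else is named. On that footing the calculation finds a barrier of 17.4 kcal/mol above the separated molecules, in electronic energy at ωB97M-V/def2-TZVP//B3LYP-D3(BJ)/def2-SVP in the gas phase. Zero-point energy enters next, with a barrier of 18.3 kcal/mol above the separated molecules, in electronic energy with zero-point energy at ωB97M-V/def2-TZVP//B3LYP-D3(BJ)/def2-SVP in the gas phase. The enthalpy scale places the saddle point at a barrier of 17.8 kcal/mol above the separated molecules, in enthalpy at ωB97M-V/def2-TZVP//B3LYP-D3(BJ)/def2-SVP in the gas phase.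

The free energy of activation is the difference in Gibbs energy between the saddle point and the separated molecules at a stated temperature and standard state. The harmonic treatment on the pressure standard state yields a barrier of 31.5 kcal/mol above the separated molecules, in free energy (harmonic, 1 atm) at ωB97M-V/def2-TZVP//B3LYP-D3(BJ)/def2-SVP in the gas phase. Moving to the concentration standard state brings a barrier of 29.6 kcal/mol above the separated molecules, in free energy (harmonic, 1 M) at ωB97M-V/def2-TZVP//B3LYP-D3(BJ)/def2-SVP in the gas phase. Treating the low modes after Grimme leads to a barrier of 32.4 kcal/mol above the separated molecules, in free energy (low modes after Grimme, 1 atm) at ωB97M-V/def2-TZVP//B3LYP-D3(BJ)/def2-SVP in the gas phase. With that treatment and the concentration standard state, the computed value is a barrier of 30.5 kcal/mol above the separated molecules, in free energy (low modes after Grimme, 1 M) at ωB97M-V/def2-TZVP//B3LYP-D3(BJ)/def2-SVP in the gas phase.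

Now the geometries stay fixed and the method for the electronic energy changes. Keeping the structures of the saddle point and of the minima on both sides as B3LYP-D3(BJ)/def2-SVP gave them, the barrier in electronic energy above the separated molecules in the gas phase is 10.2 kcal/mol at B3LYP-D3(BJ)/def2-SVP, 17.2 kcal/mol at B3LYP/6-31G(d), 14.7 kcal/mol at B3LYP-D3(BJ)/def2-TZVP, 20.5 kcal/mol at M06-2X/def2-TZVP and 17.4 kcal/mol at ωB97M-V/def2-TZVP. Taking the levels one at a time, with B3LYP-D3(BJ)/def2-SVP as the reference, B3LYP/6-31G(d)//B3LYP-D3(BJ)/def2-SVP gives a barrier, counted from the separated molecules, that is 7.0 kcal/mol higher, in electronic energy in the gas phase. Next, with B3LYP-D3(BJ)/def2-SVP as the reference, B3LYP-D3(BJ)/def2-TZVP//B3LYP-D3(BJ)/def2-SVP gives a barrier, counted from the separated molecules, that is 4.5 kcal/mol higher, in electronic energy in the gas phase. Finally, with B3LYP-D3(BJ)/def2-SVP as the reference, M06-2X/def2-TZVP//B3LYP-D3(BJ)/def2-SVP gives a barrier, counted from the separated molecules, that is 10.3 kcal/mol higher, in electronic energy in the gas phase.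

Continuum solvent models come last. For the first solvent, going from the gas phase to a conductor-like polarizable continuum model of acetonitrile at B3LYP-D3(BJ)/def2-SVP, in electronic energy, raises the barrier, counted from the separated molecules, by 2.7 kcal/mol, and going from the gas phase to the SMD (solvation model based on density) continuum model of acetonitrile at B3LYP-D3(BJ)/def2-SVP, in electronic energy, raises the barrier, counted from the separated molecules, by 1.6 kcal/mol. For the other solvent, going from the gas phase to a conductor-like polarizable continuum model of toluene at B3LYP-D3(BJ)/def2-SVP, in electronic energy, raises the barrier, counted from the separated molecules, by 1.6 kcal/mol, and going from the gas phase to the SMD (solvation model based on density) continuum model of toluene at B3LYP-D3(BJ)/def2-SVP, in electronic energy, moves the barrier, counted from the separated molecules, by 0.6 kcal/mol: the two values count as about the same.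

The step has a -69.0 kcal/mol reaction energy between the minima at the two ends of the path, in electronic energy at B3LYP-D3(BJ)/def2-SVP in the gas phase. The path shows a -69.7 kcal/mol reaction energy between the minima at the two ends of the path, in electronic energy at ωB97M-V/def2-TZVP//B3LYP-D3(BJ)/def2-SVP in the gas phase.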